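`COC(=O)[C:3](C#N)=[N+:4]=[N-:2].CC(=O)[C:8](C)=[CH2:1]`

Start with the ring of five atoms in which the bonds change, C3, N4, N2, C1 and C8, and read it from the reaction as drawn: `COC(=O)[C:3](C#N)=[N+:4]=[N-:2].CC(=O)[C:8](C)=[CH2:1]>>COC(=O)[C@@:3]1(C#N)[N:4]=[N:2][CH2:1][C@:8]1(C)C(C)=O`. As drawn, from left to right, this step is a 1,3-dipolar cycloaddition of a diazo compound to an alkene.

What are you looking at on the left? In the diazo compound, the diazo unit stands on C3: N4 is the inner nitrogen, drawn with a positive formal charge, and N2 is the terminal nitrogen, drawn with a negative one. C3 also bears a methyl ester group and a cyano group, and it has no hydrogen. The second molecule is a ketone that contains the alkene. You find C8 as the substituted alkene carbon, bearing a methyl group and an acetyl group, and C1 as the methylene end.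

And on the right? You see one neutral molecule, a ring with two neighbouring nitrogens. Which bonds are new? There are two: C3-C8 forms between the diazo carbon and the substituted alkene carbon, and N2-C1 forms between the terminal nitrogen and the methylene end. What is gone? C3-N4 drops to a single bond, and C8-C1 drops to a single bond. The formal charges on N4 and N2 are gone as well. In the product, C3 and C8 are adjacent stereocentres, each drawn with a defined configuration.

The class is one in which two molecules become one; the two reaction energies told here are taken between the separate, relaxed molecules of the two sides, as the product side's energy less the reactant side's; the geometries, the harmonic frequencies and the energies all come from one level, B3LYP-D3(BJ)/def2-SVP in the gas phase. For this step the calculation gives a reaction energy of -17.6 kcal/mol in electronic energy and of -14.0 kcal/mol with zero-point energy: its correction is +3.6 kcal/mol. The correction is a change in zero-point energy, the energy that every vibration keeps even at absolute zero: two molecules end as one, so free motion has turned into further vibrations, and the product side holds more zero-point energy. Taking every class together, over 22,029 computed steps in which two molecules become one, none larger than 28 non-hydrogen atoms, the corrections have their median at +4.5 kcal/mol; +3.4 kcal/mol to +5.6 kcal/mol holds four in five; for a step whose class is not counted, that gives: electronic reaction energy plus 4.5 kcal/mol, margin 1.1 kcal/mol. That margin comes from the classes counted, most of them cycloadditions, and holds less often outside them. Set apart as this class, 719 counted steps show a median correction of +4.9 kcal/mol, with +4.1 kcal/mol to +5.6 kcal/mol for four in five; this step lies under that range. On a further step of the class the estimate of the reaction energy with zero-point energy is its electronic reaction energy plus 4.9 kcal/mol, give or take 0.8 kcal/mol (how far that range reaches from its median); what the margin covers is the correction's spread, not the error of a reaction energy. This step by the coarser rule: -13.1 kcal/mol, against -14.0 kcal/mol from the calculation, a gap of 0.9 kcal/mol, inside that rule's margin of 1.1 kcal/mol. The class's rule, worked likewise: -17.6 kcal/mol plus 4.9 kcal/mol gives -12.7 kcal/mol, 1.3 kcal/mol from the computed -14.0 kcal/mol, outside the class's margin of 0.8 kcal/mol; of the two the rule by the count of molecules lands nearer.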